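`COC(=O)CC[N:4](C)C.C[CH2:1][Br:9]`

The nitrogen N4 of `COC(=O)CCN(C)C` carries two methyl groups and a chain that runs through two methylene carbons to the ester group. The carbon C1 of `C[CH2:1][Br:9]` carries a methyl group and the bromine Br9. As drawn, the step is `COC(=O)CC[N:4](C)C.C[CH2:1][Br:9]>>COC(=O)CC[N+:4](C)(C)[CH2:1]C.[Br-:9]`. N4-C1 forms and C1-Br9 breaks. As drawn, from left to right, this step is a Menshutkin reaction (an amine with an alkyl halide).

How high should the climb be, judging from the structures alone? The forecaster reasoned that charge separation would be only partly developed at the transition state. It thought that the ethyl bromide was an unactivated alkylating agent. It judged the amine to be moderately hindered by its two methyl groups and the chain. The forecaster concluded that these points would decide the height of the electronic barrier.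

Which way should the energy of the step go? The forecaster expected the separated products to lie beneath the separated reactants. It reasoned that the new nitrogen-carbon bond and the solvation of the two ions should outweigh the lost carbon-bromine bond and the cost of separating charge. It thought that the margin should stay limited, since the products would be two separated charged species.

What does the calculation give for the climb? For all that comes next, unless something else is named, an energy here is an electronic energy at ωB97M-V/def2-TZVP on geometries from B3LYP-D3(BJ)/ma-def2-SVP (with p functions on hydrogen) in a conductor-like polarizable continuum model of acetonitrile, and a barrier is counted from the separated molecules; the geometries were optimised in that medium too. The calculation finds a barrier in electronic energy above the separated molecules at ωB97M-V/def2-TZVP//B3LYP-D3(BJ)/ma-def2-SVP (with p functions on hydrogen) in a conductor-like polarizable continuum model of acetonitrile that comes to 11.5 kcal/mol. The blind forecast of 22.0 kcal/mol for the barrier in electronic energy above the separated molecules at ωB97M-V/def2-TZVP//B3LYP-D3(BJ)/ma-def2-SVP (with p functions on hydrogen) in a conductor-like polarizable continuum model of acetonitrile lies 10.5 kcal/mol over the calculated value.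

What happens to that figure when the energy is of another kind? Once the vibrations enter at their lowest level, the step has a barrier in electronic energy with zero-point energy above the separated molecules at ωB97M-V/def2-TZVP//B3LYP-D3(BJ)/ma-def2-SVP (with p functions on hydrogen) in a conductor-like polarizable continuum model of acetonitrile that comes to 12.4 kcal/mol. Enthalpy is the next kind, with a barrier in enthalpy above the separated molecules at ωB97M-V/def2-TZVP//B3LYP-D3(BJ)/ma-def2-SVP (with p functions on hydrogen) in a conductor-like polarizable continuum model of acetonitrile that comes to 12.6 kcal/mol. Free energy comes after that, with a barrier in free energy (harmonic, 1 atm) above the separated molecules at ωB97M-V/def2-TZVP//B3LYP-D3(BJ)/ma-def2-SVP (with p functions on hydrogen) in a conductor-like polarizable continuum model of acetonitrile that comes to 23.7 kcal/mol. A different treatment of the low modes yields a barrier in free energy (low modes after Grimme, 1 atm) above the separated molecules at ωB97M-V/def2-TZVP//B3LYP-D3(BJ)/ma-def2-SVP (with p functions on hydrogen) in a conductor-like polarizable continuum model of acetonitrile that comes to 24.8 kcal/mol.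

Does the reference state matter as well? The standard state of a free energy for dissolved molecules is the reference concentration or pressure to which every species is referred. Moved to the other standard state, the harmonic treatment has a barrier in free energy (harmonic, 1 M) above the separated molecules at ωB97M-V/def2-TZVP//B3LYP-D3(BJ)/ma-def2-SVP (with p functions on hydrogen) in a conductor-like polarizable continuum model of acetonitrile that comes to 21.8 kcal/mol. The treatment after Grimme has a barrier in free energy (low modes after Grimme, 1 M) above the separated molecules at ωB97M-V/def2-TZVP//B3LYP-D3(BJ)/ma-def2-SVP (with p functions on hydrogen) in a conductor-like polarizable continuum model of acetonitrile that comes to 22.9 kcal/mol.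

From where is the climb counted? Two starting points are on offer: the separated molecules, and the complex that the two partners form. Counted from the complex of the two partners the barrier in electronic energy at B3LYP-D3(BJ)/ma-def2-SVP (with p functions on hydrogen) in a conductor-like polarizable continuum model of acetonitrile is 3.0 kcal/mol higher than counted from the separated molecules. One caution: in a basis of this size each partner borrows the other's basis functions once the two are close, which lowers the complex and the transition state by a few kcal/mol against the separated molecules (basis-set superposition). The minimum at the reactant end of the path is that complex, and it makes a starting point of its own. From there the computed step has a barrier in electronic energy above the complex of the two partners at ωB97M-V/def2-TZVP//B3LYP-D3(BJ)/ma-def2-SVP (with p functions on hydrogen) in a conductor-like polarizable continuum model of acetonitrile that comes to 13.8 kcal/mol. The same starting point carries a barrier in free energy (harmonic, 1 M) above the complex of the two partners at ωB97M-V/def2-TZVP//B3LYP-D3(BJ)/ma-def2-SVP (with p functions on hydrogen) in a conductor-like polarizable continuum model of acetonitrile that comes to 17.5 kcal/mol. The low modes after Grimme give a barrier in free energy (low modes after Grimme, 1 M) above the complex of the two partners at ωB97M-V/def2-TZVP//B3LYP-D3(BJ)/ma-def2-SVP (with p functions on hydrogen) in a conductor-like polarizable continuum model of acetonitrile that comes to 15.8 kcal/mol.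

Where does the step lead, once the bromide has left C1? The path has a -28.0 kcal/mol reaction energy in electronic energy between the minima at the two ends of the path at B3LYP-D3(BJ)/ma-def2-SVP (with p functions on hydrogen) in a conductor-like polarizable continuum model of acetonitrile. The step shows a -27.1 kcal/mol reaction energy in electronic energy between the minima at the two ends of the path at ωB97M-V/def2-TZVP//B3LYP-D3(BJ)/ma-def2-SVP (with p functions on hydrogen) in a conductor-like polarizable continuum model of acetonitrile. The calculation adds a -24.3 kcal/mol reaction energy in electronic energy between the separate, relaxed molecules of the two sides at ωB97M-V/def2-TZVP//B3LYP-D3(BJ)/ma-def2-SVP (with p functions on hydrogen) in a conductor-like polarizable continuum model of acetonitrile. The blind forecast of -9.0 kcal/mol for the reaction energy in electronic energy between the separate, relaxed molecules of the two sides at ωB97M-V/def2-TZVP//B3LYP-D3(BJ)/ma-def2-SVP (with p functions on hydrogen) in a conductor-like polarizable continuum model of acetonitrile lies 15.3 kcal/mol over the calculated value.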